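Bonds to track in `Brc1ccc(-[c:1]2[n:3][n:7][n:6](-c3ccccc3)[n:2]2)cc1>>Brc1ccc([C:1]#[N+:2][N-:6]c2ccccc2)cc1.[N:3]#[N:7]`: C1-N3 and N6-N7 break, and the drawing shows no new bond between atoms that start apart. The ring has five atoms, C1, N3, N7, N6 and N2, with the bromophenyl group on C1 and the phenyl group on N6. On the product side N3 and N7 stand as dinitrogen, drawn with a triple bond. The open chain left behind runs from C1 through N2 to N6, with C1-N2 drawn as a triple bond, a plus charge on N2 and a minus charge on N6.

As drawn, from left to right, this step is a loss of dinitrogen from a 2,5-disubstituted tetrazole to a nitrile imine.

The saddle point and the minima on both sides were optimised at B3LYP-D3(BJ)/def2-SVP, and each further level in these notes is a single point on those structures. Open questions: how high is this saddle point above the tetrazole, what separates the two sides in energy, and how far do these two numbers differ from level to level?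

The level is B3LYP-D3(BJ)/def2-SVP in the gas phase and the energies are given in electronic energy, unless something else is named; a barrier is counted from the reactant at its lowest located minimum. Start with the optimisation's own level, which has a barrier in electronic energy above the reactant at its lowest located minimum at B3LYP-D3(BJ)/def2-SVP in the gas phase that comes to 39.0 kcal/mol. For the two sides there is a reaction energy in electronic energy between the separate, relaxed molecules of the two sides at B3LYP-D3(BJ)/def2-SVP in the gas phase that comes to 22.2 kcal/mol.

What happens when the basis set is the one thing changed in the name? Take B3LYP-D3(BJ)/def2-TZVP next. Its single point yields a barrier in electronic energy above the reactant at its lowest located minimum at B3LYP-D3(BJ)/def2-TZVP//B3LYP-D3(BJ)/def2-SVP in the gas phase that comes to 35.5 kcal/mol. Between the two sides stands a reaction energy in electronic energy between the separate, relaxed molecules of the two sides at B3LYP-D3(BJ)/def2-TZVP//B3LYP-D3(BJ)/def2-SVP in the gas phase that comes to 15.1 kcal/mol. Going from B3LYP-D3(BJ)/def2-SVP to B3LYP-D3(BJ)/def2-TZVP//B3LYP-D3(BJ)/def2-SVP, in electronic energy in the gas phase, lowers the barrier, counted from the reactant at its lowest located minimum, by 3.5 kcal/mol.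

Now a change of both functional and basis set, with M06-2X/6-31G(d). This single point yields a barrier in electronic energy above the reactant at its lowest located minimum at M06-2X/6-31G(d)//B3LYP-D3(BJ)/def2-SVP in the gas phase that comes to 48.7 kcal/mol. The two sides are separated by a reaction energy in electronic energy between the separate, relaxed molecules of the two sides at M06-2X/6-31G(d)//B3LYP-D3(BJ)/def2-SVP in the gas phase that comes to 26.3 kcal/mol. Going from B3LYP-D3(BJ)/def2-SVP to M06-2X/6-31G(d)//B3LYP-D3(BJ)/def2-SVP, in electronic energy in the gas phase, raises the barrier, counted from the reactant at its lowest located minimum, by 9.6 kcal/mol.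

The last two levels share one basis set and carry different functionals, so they go side by side in these notes. Take ωB97M-V/def2-TZVP first. Here the saddle point has a barrier in electronic energy above the reactant at its lowest located minimum at ωB97M-V/def2-TZVP//B3LYP-D3(BJ)/def2-SVP in the gas phase that comes to 47.8 kcal/mol, and the two sides have a reaction energy in electronic energy between the separate, relaxed molecules of the two sides at ωB97M-V/def2-TZVP//B3LYP-D3(BJ)/def2-SVP in the gas phase that comes to 24.0 kcal/mol. Going from B3LYP-D3(BJ)/def2-SVP to ωB97M-V/def2-TZVP//B3LYP-D3(BJ)/def2-SVP, in electronic energy in the gas phase, raises the barrier, counted from the reactant at its lowest located minimum, by 8.8 kcal/mol.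

Then ωB97X-D/def2-TZVP. Its single point yields a barrier in electronic energy above the reactant at its lowest located minimum at ωB97X-D/def2-TZVP//B3LYP-D3(BJ)/def2-SVP in the gas phase that comes to 47.5 kcal/mol, and the two sides have a reaction energy in electronic energy between the separate, relaxed molecules of the two sides at ωB97X-D/def2-TZVP//B3LYP-D3(BJ)/def2-SVP in the gas phase that comes to 22.9 kcal/mol. Going from B3LYP-D3(BJ)/def2-SVP to ωB97X-D/def2-TZVP//B3LYP-D3(BJ)/def2-SVP, in electronic energy in the gas phase, raises the barrier, counted from the reactant at its lowest located minimum, by 8.5 kcal/mol.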